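On the board we have `COC(=O)C[N-:8]/[N+:3](C)=[N:7]/C.C[CH:9]=[CH2:2]>>COC(=O)C[N:8]1[N:3](C)[N:7](C)[CH2:2][C@@H:9]1C`. Look at what sits on the reacting atoms. N8 carries the formal negative charge and a methylene that bears the ester group. N3, the middle nitrogen, carries the formal positive charge and a methyl group, and N7 carries a methyl group of its own. On the alkene, C9 bears a methyl group and C2 is the bare methylene end.

The step drawn here, read from left to right, is a 1,3-dipolar cycloaddition of an azimine to an alkene.

Two bonds form, N7-C2 and N8-C9, and the reacting atoms make a ring of five atoms in the exo transition state. N7-N3 drops to a single bond, and so does C2-C9.

What should this cost? The forecaster thought the ester group would pull density from N8. It reasoned that the dipole would stay electron-rich overall and, mistakenly, that the alkene would be only weakly electron-poor (its methyl group in fact makes it mildly electron-rich), so the orbital match should be weakly polarised. The forecaster reasoned that the barrier would come mostly from bending the dipole toward the ring. It expected that bending to be cheap for a dipole with two nitrogen termini and no linear arrangement to break. And the energy of reaction? The forecaster pictured one pi bond and the delocalised bonding of the dipole traded for two new sigma bonds. It expected two relatively weak nitrogen-nitrogen single bonds to temper the gain. The forecaster expected a clearly exothermic step all the same.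

Now we agree on the convention: what follows is electronic energy at ωB97M-V/def2-TZVP on geometries from B3LYP-D3(BJ)/def2-SVP in the gas phase wherever nothing else is named, with each barrier counted from the separated molecules. For the climb itself we have a barrier in electronic energy above the separated molecules at ωB97M-V/def2-TZVP//B3LYP-D3(BJ)/def2-SVP in the gas phase that comes to 25.4 kcal/mol.

On the height of that climb, the blind forecast of 12.5 kcal/mol for the barrier in electronic energy above the separated molecules at ωB97M-V/def2-TZVP//B3LYP-D3(BJ)/def2-SVP in the gas phase was 12.9 kcal/mol too low.

Where else can we start the count? The two partners also form a complex, and from there the calculation has a barrier in electronic energy above the complex of the two partners at ωB97M-V/def2-TZVP//B3LYP-D3(BJ)/def2-SVP in the gas phase that comes to 16.7 kcal/mol. We can also ask how far apart the two zeros lie. Counted from the complex of the two partners the barrier in electronic energy at B3LYP-D3(BJ)/def2-SVP in the gas phase is 6.3 kcal/mol lower than counted from the separated molecules. The depth of the complex is no sharp number here: in a double-zeta basis close partners borrow each other's basis functions, and that lowers both the complex and the transition state by a few kcal/mol against the separated molecules.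

Next we keep the structures and change the method. Keeping the structures of the saddle point and of the minima on both sides as B3LYP-D3(BJ)/def2-SVP gave them, the barrier in electronic energy above the separated molecules in the gas phase is 19.5 kcal/mol at B3LYP-D3(BJ)/def2-SVP, 19.0 kcal/mol at B3LYP-D3(BJ)/6-31G(d), 22.8 kcal/mol at ωB97X-D/def2-SVP and 25.4 kcal/mol at ωB97M-V/def2-TZVP. Now each shift against the level of the geometry, beginning with the smaller basis. Going from B3LYP-D3(BJ)/def2-SVP to B3LYP-D3(BJ)/6-31G(d)//B3LYP-D3(BJ)/def2-SVP, in electronic energy in the gas phase, moves the barrier, counted from the separated molecules, by 0.4 kcal/mol, which counts as about the same. The other functional comes next: going from B3LYP-D3(BJ)/def2-SVP to ωB97X-D/def2-SVP//B3LYP-D3(BJ)/def2-SVP, in electronic energy in the gas phase, raises the barrier, counted from the separated molecules, by 3.3 kcal/mol.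

Last come the continuum models. Going from the gas phase to a conductor-like polarizable continuum model of acetonitrile at B3LYP-D3(BJ)/def2-SVP, in electronic energy, raises the barrier, counted from the separated molecules, by 1.8 kcal/mol. The second model behaves this way: going from the gas phase to the SMD (solvation model based on density) continuum model of acetonitrile at B3LYP-D3(BJ)/def2-SVP, in electronic energy, raises the barrier, counted from the separated molecules, by 1.2 kcal/mol.

Where does the step lead? The path has a reaction energy of -33.9 kcal/mol in electronic energy between the minima at the two ends of the path at ωB97M-V/def2-TZVP//B3LYP-D3(BJ)/def2-SVP in the gas phase. It also has a reaction energy of -28.6 kcal/mol in electronic energy between the minima at the two ends of the path at B3LYP-D3(BJ)/def2-SVP in the gas phase. The step delivers a reaction energy of -34.0 kcal/mol in electronic energy between the separate, relaxed molecules of the two sides at ωB97M-V/def2-TZVP//B3LYP-D3(BJ)/def2-SVP in the gas phase. The blind forecast of -30.0 kcal/mol for the reaction energy in electronic energy between the separate, relaxed molecules of the two sides at ωB97M-V/def2-TZVP//B3LYP-D3(BJ)/def2-SVP in the gas phase was 4.0 kcal/mol too high.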